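Which new bond has come further at the saddle point? I write the step down before I judge anything: `n1c2c(nc(nc2n(c1)[C@@H]1O[C@@H]([C@@H](O)[C@H]1O)CO)-c1cn(nc1)CCC[CH:4]=[CH2:6])N.c1(ccc([C:1]#[N+:7][O-:9])cc1)F>>c1(N)nc(-c2cn(CCC[C@H:4]3[O:9][N:7]=[C:1](c4ccc(F)cc4)[CH2:6]3)nc2)nc2n(cnc12)[C@@H]1O[C@@H]([C@H]([C@H]1O)O)CO`

Read left to right, the step is a cycloaddition of a nitrile oxide to a terminal alkene.

I read the substrate. C4 and C6 share the double bond. C6 is the methylene end. C4 carries a chain of three methylene groups, and that chain runs to a ring nitrogen. I read the fluorophenyl nitrile oxide. C1 carries the fluorophenyl ring and is triple-bonded to N7, and N7 is bonded to O9.

I pair the atoms. C6-C1 forms. C4-O9 forms. C6-C4 becomes single. C1-N7 is a triple bond in the reactant and a double bond in the product. The product carries a new five-membered ring.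

Three questions are open. How far apart are the new bonding atoms at the transition state? How do the old bonds stand there? Which partner gives up charge? The source of both energies and geometries is OrbMol v2, which is a neural network potential. The potential stands in for ωB97M-V/def2-TZVPD. A small network trained on related steps at the potential's target DFT level corrected both geometries and energies.

I take the distances. The transition state shows a C6-C1 separation of 2.20 Å and C4-O9 at 2.31 Å. I set the closed ring beside that: it has C6-C1 at 1.50 Å at the product end of the path and a C4-O9 distance of 1.46 Å at the end of the path.

Distances alone are too crude for my question, so I turn to bond orders. GFN2-xTB supplied charges and Wiberg bond orders.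

For the new bonds I find a bond order of 0.25 for C6-C1 at the transition state and a bond order of 0.17 for C4-O9. That answers my opening question. For the old bonds I find a bond order of 1.70 for C6-C4, a bond order of 2.08 for C1-N7 and a bond order of 1.35 for N7-O9.

Now the charge. The substrate has given up electron density at the transition state, and the fluorophenyl nitrile oxide has taken up electron density at the saddle point.

That leaves the energy, and I want its basis clear.

The measure is gas-phase electronic energy, from the complex of both partners.

How high is the step? The computation yields an activation barrier of 21.7 kcal/mol. One arrangement and conformer of the partners was followed, and a lower one may exist.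

And the whole step? I note an energy change of -42.9 kcal/mol between the minima at either end. A hydrogen bond that is not drawn joins a hydroxyl hydrogen to O9 at all three points.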